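Let us put the two structures on the board, `C[C:2]1([CH3:4])N[C:8]1=O` and `C[N:5]=[CH2:6]`, and begin where the forecaster began. The forecaster pictured a group transfer of the ene type around a six-membered array of reacting atoms. It reasoned that opening the small lactam ring and gaining a new carbon-carbon bond plus an amide should put the product well below the reactants. From that the forecaster inferred that the transition state would be early. The bond from the methyl carbon to hydrogen was expected to be stretched only a little, and the new bond from nitrogen to that hydrogen was expected to be long. On the height of the climb, the forecaster argued that breaking a plain methyl carbon-hydrogen bond should cost energy. It thought that forcing six atoms into a cycle with the rigid ring would add to that cost. The forecaster judged that the carbonyl carbon and the basic imine nitrogen would help, but that the barrier would stay in the range common for pericyclic hydrogen transfers.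

Now we read the drawings ourselves. In the reactant, C2 carries two methyl groups, one of them C4 with H4, and C2 sits in a three-membered ring with the nitrogen and the carbonyl carbon C8. The partner is the imine, with N5 doubly bonded to C6. In the product `C[NH:5][CH2:6][C:8](=O)N[C:2](C)=[CH2:4]` we see what has changed. C6-C8 forms and N5-H4 forms. C2-C8 breaks, which opens the ring, and C4-H4 breaks. C2-C4 rises to a double bond, and C6-N5 drops to a single bond. The six reacting atoms C2, C4, H4, N5, C6 and C8 make up one ring at the saddle point.

What does that ring look like? The calculation gives lengths of 2.26 Å for C6-C8 and 1.45 Å for N5-H4 and 2.02 Å for C2-C8 and 1.24 Å for C4-H4 at the transition state. For anything beyond distances we need a convention: charges are IAO charges and bond orders are Wiberg bond orders in the IAO basis, at B3LYP-D3(BJ)/def2-SVP on the data set's geometries. With that in hand, the two breaking bonds can be set side by side: the bond order of C2-C8 at the transition state, 0.37, is smaller than that of C4-H4, 0.58. For the two forming bonds, the bond order of C6-C8 at the transition state, 0.32, and that of N5-H4, 0.31, are about the same. The calculation also gives a C2-C4 bond order of 1.28 at the transition state and a C6-N5 bond order of 1.56. On the ring bond and the new carbon-carbon bond: C2-C8 is further along than C6-C8 at the transition state. As an overall figure, on average the four forming and breaking bonds stand at 42% of their change in bond order at the transition state.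

Then we come to the energies, and here too a convention is needed: barriers are counted from the separate reactants, each as the data set optimised it on its own; unless something else is named they are given in electronic energy, in the gas phase, at B3LYP-D3/TZVP. The RGD1 data set gives the energies, at B3LYP-D3/TZVP; ours, on the set's geometries, are the bond orders and charges, at B3LYP-D3(BJ)/def2-SVP; the set assigned the saddle point to this reaction with a trained classifier, and it reports no path followed from it at a DFT level. For the forward climb the calculation gives a barrier in electronic energy at B3LYP-D3/TZVP in the gas phase (above the separate reactants, each as the data set optimised it on its own) that comes to 45.6 kcal/mol. Between the two sides it gives a reaction energy in electronic energy at B3LYP-D3/TZVP in the gas phase (between the molecules of the two sides, each as the data set optimised it on its own) that comes to -49.6 kcal/mol. For the way back it gives a reverse barrier of 95.2 kcal/mol in electronic energy at B3LYP-D3/TZVP in the gas phase (above the product as the data set optimised it on its own).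

We can now go through the items one at a time. On the new bond to nitrogen: the blind forecast of 1.40 Å for N5-H4 at the transition state is 0.05 Å shorter than the calculated value and counts as a hit. On the bond that the methyl carbon gives up: the forecast of 1.32 Å for C4-H4 is 0.08 Å longer than the calculated value and counts as a hit. On the place of the saddle point: the blind forecast that the transition state would be early does not hold: the saddle point is central. On the barrier: the blind forecast of 31.0 kcal/mol for the barrier in electronic energy at B3LYP-D3/TZVP in the gas phase (above the separate reactants, each as the data set optimised it on its own) lies 14.6 kcal/mol under the calculated value. A second calculation, at the more reliable ωB97M-V/def2-TZVP//B3LYP-D3(BJ)/def2-SVP and with each molecule at its lowest located minimum, gives this step a forward barrier of 53.1 kcal/mol.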